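Take the drawing and read off what sits at each reacting atom: `Cl[C:4](=[CH2:5])[CH:8]=[O:9].CO[C:6](OC)=[CH2:3]>>CO[C:6]1(OC)[CH2:5][C:4](Cl)=[CH:8][O:9][CH2:3]1`. On the left stands `[CH2:5]=[C:4](Cl)[CH:8]=[O:9]`, an aldehyde. C8 is the aldehyde carbon: it bears one hydrogen, is double-bonded to O9 and is joined to C4. C4 bears a chlorine atom and is double-bonded to C5, a methylene end with two hydrogens. What does O9 carry? Nothing beyond its bond to C8. The other partner is `[CH2:3]=[C:6](OC)OC`. Its C6 bears two methoxy groups, each attached through its oxygen, and is double-bonded to C3, a methylene end with two hydrogens.

So where do the substituents stand? The two methoxy groups sit directly on C6, an atom that gains a new bond. The chlorine sits on C4, which gains no new partner but stands next to C5, which does.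

As drawn, from left to right, this step is a hetero-Diels-Alder reaction of a heterodiene with an alkene.

Which bonds form, then? There are two. C5-C6 forms between the methylene end of `[CH2:5]=[C:4](Cl)[CH:8]=[O:9]` and the carbon with the two methoxy groups. O9-C3 forms between the aldehyde oxygen and the methylene end of `[CH2:3]=[C:6](OC)OC`. Does anything break outright? As drawn, no bond does; the change lies in the bond orders of the old skeleton. C5-C4 drops to a single bond. C8-O9 drops to a single bond. C6-C3 drops to a single bond. C4-C8 rises to a double bond.

What do you have at the end? You have `CO[C:6]1(OC)[CH2:3][O:9][CH:8]=[C:4](Cl)[CH2:5]1`, with a six-membered ring that holds one oxygen. Walk round it: C6, C5, C4, C8, O9, C3 and back to C6. C6 still bears both methoxy groups and now stands between two methylene carbons, C5 and C3. C4 still bears the chlorine, and C8 still bears its hydrogen. O9 now links C8 to C3.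

Energies are electronic, at B3LYP-D3(BJ)/def2-SVP in the gas phase, counted from the complex of the two partners; how far a bond has come means the share made of its change in Wiberg bond order between the path's two ends. The barrier comes to 35.4 kcal/mol, the reaction energy to -15.5 kcal/mol. The saddle point in numbers: C5-C6 2.08 Å (bond order 0.44) and O9-C3 2.01 Å (bond order 0.42). On the mean the two forming bonds have come 45% of their way at the saddle point; the 165 steps of its class computed alike show a median of 35%, eight of ten between 28% and 42%: this step lies over the upper end of that span. Halved at the median of their reaction energies, -29.0 kcal/mol, these steps show a median of 30% at the saddle points of the more downhill half and of 39% in the other half: in this class the bonds have come less far at the saddle points of the more downhill steps; this step is of the less downhill half. Over 87 classes computed alike the classes' saddle points lie at a median of 27% in the most downhill third of the classes, by their median reaction energies (-107.9 kcal/mol to -31.5 kcal/mol), of 39% in the middle third and of 51% in the third at the uphill end (-9.5 kcal/mol to +39.7 kcal/mol); this step's class, at -29.0 kcal/mol, stands in the middle third; for related steps textbooks know this direction, the more downhill the earlier the saddle point, as the Hammond postulate. In 63 of every 100 steps of this step's class the bond that stands in C5-C6's place is further along at the saddle point than the one in O9-C3's, in 0 the other way round; in 37 the two are level or no call can be made; for this step no call can be made. On a next step of this step's class allow for 7 points to either side of the class's median: eight of ten or more of its steps lie within that; less far the more downhill that next step is.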